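`CO[C@@H:2]1[C:3](=O)[CH:7]=[C:4]1c1ccc(Cl)cc1>>CO/[CH:2]=[C:4](/c1ccc(Cl)cc1)[CH:7]=[C:3]=O`

`CO[C@H:2]1[C:3](=O)[CH:7]=[C:4]1[Si](C)(C)C>>CO/[CH:2]=[C:4](/[Si](C)(C)C)[CH:7]=[C:3]=O`

As drawn, from left to right, either reaction is an electrocyclic ring opening of a cyclobutenone to a vinylketene.

Only the group on C4 changes: the 4-chlorophenyl member has a 4-chlorophenyl ring there, joined through a ring carbon with the chlorine at the para position, and the trimethylsilyl member has a trimethylsilyl group, joined through silicon. Each reactant is a four-membered carbon ring with one double bond: C3 is the ketone carbon, C7 carries one hydrogen and is double-bonded to C4, and C2 carries the methoxy group and one hydrogen. In both members one bond breaks, C3-C2, and that opens the ring. C3-C7 rises to a double bond, C4-C2 rises to a double bond, and C7-C4 drops to a single bond. Note for later: the changed group sits right on a reacting atom. C4 is an end of both C4-C2 and C7-C4, and it is bonded to C2, one end of the bond that breaks. Each product is an open chain: the methoxy group sits on C2, C2 is double-bonded to C4, C4 still holds the 4-chlorophenyl or trimethylsilyl group, and C7 links C4 to C3, which is double-bonded to both C7 and the ketene oxygen.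

The numbers compared are electronic energies in the gas phase; no structure is optimised anew for either level: the geometries are those of B3LYP-D3(BJ)/def2-SVP; either member's barrier starts from the reactant at its lowest located minimum; two barriers that lie 1.0 kcal/mol or less apart count as too close to call.

At M06-2X/def2-TZVP, the 4-chlorophenyl member has a barrier of 36.2 kcal/mol and the trimethylsilyl member one of 38.1 kcal/mol: the 4-chlorophenyl member has the lower barrier, by 1.9 kcal/mol.

The barriers at ωB97M-V/def2-TZVP are 37.3 kcal/mol for the 4-chlorophenyl member and 39.0 kcal/mol for the trimethylsilyl member; the gap is 1.7 kcal/mol, and the lower barrier is the 4-chlorophenyl member's.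

The 4-chlorophenyl member's barrier moves by +1.1 kcal/mol from M06-2X/def2-TZVP to ωB97M-V/def2-TZVP, the trimethylsilyl member's by +0.9 kcal/mol; taken as the trimethylsilyl member's barrier less the 4-chlorophenyl member's, the gap is +1.9 kcal/mol at M06-2X/def2-TZVP and +1.7 kcal/mol at ωB97M-V/def2-TZVP, a move of 0.2 kcal/mol.

Among 350 counted pairs that 307 reactions of the class form, a gap moves by 0.2 kcal/mol in the median where a barrier moves by 0.8 kcal/mol (sizes alone), and by 0.4 kcal/mol or less in eight pairs of ten; of the 223 pairs whose gap is called at M06-2X/def2-TZVP, the order at ωB97M-V/def2-TZVP is the same in 205, the reverse in none and too close to call in 18; this pair is one of those counted.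

Where a further pair of the class comes in, carry the gap over from M06-2X/def2-TZVP to ωB97M-V/def2-TZVP unchanged and allow 0.4 kcal/mol, which covers eight cases of ten; a barrier by itself moves by 0.8 kcal/mol in the median, at least twice as far as a gap (0.2 kcal/mol); the 0.4 kcal/mol comes from the spread of the gaps' moves and says nothing of the error of either level.

The gap of this pair moves by 0.2 kcal/mol, which lies within the 0.4 kcal/mol that covers eight cases of ten; the pair's order holds: the 4-chlorophenyl member has the lower barrier at M06-2X/def2-TZVP and at ωB97M-V/def2-TZVP.

How often such an estimate holds was counted on some computed cases of the class; for further cases it may hold less often.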